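Bonds to make and break, read off by label from this drawing: `CC(C)[C:7](/[CH:3]=[N:5]/C)=[N+:9]=[N-:8]>>CC(C)[c:7]1[cH:3][n:5](C)[n:8][n:9]1`. The step drawn here, read from left to right, is a ring closure of an alpha-diazoimine to a 1,2,3-triazole. N5-N8 is the one new bond, and no bond breaks. The reactant is an open chain: C7 carries an isopropyl group and is doubly bonded to N9, which is doubly bonded to the terminal N8. N9 has the formal positive charge, N8 the formal negative one. C7 is also singly bonded to C3, a carbon with one hydrogen that is doubly bonded to N5, and N5 bears a methyl group. The product is a five-membered ring, C7, C3, N5, N8 and N9 in turn, with no formal charges. C3-C7 gains double-bond character, and N5-C3 and C7-N9 drop to single bonds. The barriers told here are electronic energies, all at B3LYP-D3(BJ)/def2-SVP; barriers are heights above the reactant at its lowest located minimum; no structure was relaxed in a solvent model: each such model acts on the gas-phase geometries as they are. From a conductor-like polarizable continuum model of acetonitrile to the SMD (solvation model based on density) continuum model of acetonitrile this step's barrier goes from 10.1 kcal/mol to 9.7 kcal/mol: a change of -0.4 kcal/mol. Across the 92 steps counted in this class, the shift of the barrier has -0.6 kcal/mol as its median and -0.7 kcal/mol to -0.4 kcal/mol as the span of eight in ten; this step is one of the counted; it lies at the upper edge of that span. If a further step of this class is in question, its barrier in the conductor-like model of acetonitrile less 0.6 kcal/mol stands for the one in the SMD model of acetonitrile, the margin being 0.2 kcal/mol (so far does the span reach from its median); the margin takes up the spread of the shift: how near a continuum model comes to a real solvent is another matter. For the step at hand, 10.1 kcal/mol less 0.6 kcal/mol gives 9.5 kcal/mol; the calculation in the SMD model of acetonitrile gives 9.7 kcal/mol, a distance of 0.2 kcal/mol, inside the margin; without the 0.6 kcal/mol of the rule the gap is 0.4 kcal/mol.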